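Notes on a vinyl shift, for later. Reactant is `[H]/N=[C:5](\[N:7]=[C:9](\N)O)[CH:3]=C`, product is `C=[CH:3][C:9](N)(O)[N:7]=[C:5]=N`. As drawn, C5 carries three things: a double bond to an imine nitrogen with its hydrogen, the vinyl group through C3, and N7. N7 is joined by a double bond to C9, and C9 holds an amino group and a hydroxyl group. So C5 and C9 are both neighbours of N7, and C3 starts out on C5. In the product C3 sits on C9, which now has four single bonds: amino, hydroxyl, N7 and vinyl. C5 ends up with a double bond to each nitrogen.

Bond by bond: C9-C3 forms and C5-C3 breaks, while C5-N7 rises to a double bond and C9-N7 drops to a single bond. At the saddle point the reacting atoms make a ring of four atoms, C3, C5, N7 and C9.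

The saddle point and the minima on both sides were optimised at B3LYP-D3(BJ)/def2-SVP in the gas phase; B3LYP/def2-SVP and ωB97M-V/def2-TZVP are single points on those geometries. How high is the barrier for this shift? How far does the number differ from level to level? Where does the product sit?

A convention for these notes: unless something else is named, an energy here is an electronic energy at B3LYP-D3(BJ)/def2-SVP in the gas phase, and a barrier is counted from the minimum at the reactant end of the path.

Shifts come before the barriers. The basis set stays put to begin with. Set against B3LYP-D3(BJ)/def2-SVP, B3LYP/def2-SVP//B3LYP-D3(BJ)/def2-SVP moves the barrier, counted from the minimum at the reactant end of the path, by 0.3 kcal/mol, which counts as about the same, both in electronic energy in the gas phase. Then the level with another functional and another basis set. Set against B3LYP-D3(BJ)/def2-SVP, ωB97M-V/def2-TZVP//B3LYP-D3(BJ)/def2-SVP moves the barrier, counted from the minimum at the reactant end of the path, by 0.5 kcal/mol, which counts as about the same, both in electronic energy in the gas phase.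

What does the climb itself come to? On the geometries optimised at B3LYP-D3(BJ)/def2-SVP, the saddle point's and those of the minima on both sides, the barrier in electronic energy above the minimum at the reactant end of the path in the gas phase comes to 82.1 kcal/mol at B3LYP-D3(BJ)/def2-SVP, 82.3 kcal/mol at B3LYP/def2-SVP and 82.5 kcal/mol at ωB97M-V/def2-TZVP.

Now the product end. The calculation gives a reaction energy in electronic energy between the minima at the two ends of the path at B3LYP-D3(BJ)/def2-SVP in the gas phase that comes to 22.8 kcal/mol. Next comes a reaction energy in electronic energy between the minima at the two ends of the path at B3LYP/def2-SVP//B3LYP-D3(BJ)/def2-SVP in the gas phase that comes to 22.2 kcal/mol. The third figure is a reaction energy in electronic energy between the minima at the two ends of the path at ωB97M-V/def2-TZVP//B3LYP-D3(BJ)/def2-SVP in the gas phase that comes to 20.3 kcal/mol.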